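The groups at the reacting atoms can be read straight off the drawing: `N#[C:1][O:2][C:3](O)=[CH2:6]>>N#[C:1][CH2:6][C:3](O)=[O:2]`. In this step a carbon-carbon bond forms, a carbon-oxygen bond breaks, a carbon-oxygen single bond becomes a double bond and a carbon-carbon double bond becomes a single bond; the steps of its class, steps that start from one molecule, taken from a public data set and computed anew, all share this pattern of bonds between the same elements. In the steps of one class the same bonds change and the same ones share an atom; the members have at most 10 non-hydrogen atoms. C3 carries a hydroxyl group, the bridging oxygen O2 and a double bond to C6. C6 is a bare methylene end with two hydrogens and no other substituent. Past O2 stands C1, the carbon of a cyano group, held by a single bond to O2 and a triple bond to its nitrogen. The reactant is a small open-chain molecule of six non-hydrogen atoms, with no ring anywhere in it. The cyano group changes partner in this step: O2-C1 breaks and C6-C1 forms. In the same step C3-O2 rises to a double bond and C3-C6 drops to a single bond. At the saddle point the reacting atoms C1, O2, C3 and C6 form a ring of four atoms. The product is cyanoacetic acid: C6 now bears the cyano group beside its two hydrogens, and C3 has become the acid carbon, with O2 as its carbonyl oxygen next to the hydroxyl group. Counted from the minimum at the reactant end of the path: electronic energies, gas phase, geometries from B3LYP-D3(BJ)/def2-SVP throughout. The barrier of this step: 52.4 kcal/mol at M06-2X/def2-TZVP; 48.9 kcal/mol at ωB97M-V/def2-TZVP; the move, -3.5 kcal/mol. Eight of ten of the 82 steps of its class computed alike show a move between -3.8 kcal/mol and -1.1 kcal/mol, with a median of -3.0 kcal/mol: this step lies inside that span. Take the barrier at M06-2X/def2-TZVP of a next step computed alike and add the median of its class; the barrier at ωB97M-V/def2-TZVP should lie within 1.9 kcal/mol of that: in the class itself that held for eight of ten or more of the steps. Two distances for this step: 3.5 kcal/mol between its barriers at M06-2X/def2-TZVP and at ωB97M-V/def2-TZVP as they stand, 0.5 kcal/mol once the median is added (49.4 kcal/mol): the latter is within the allowance. The 82 steps counted include this step.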